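How high is the barrier of this step, and which number do people mean when they quote it?

Let us start with the groups on the reacting atoms, and here is the step as drawn: `C1COC([CH2:8][OH:9])O1.C[N:4]=[CH2:7]>>C1COC([CH:8]=[O:9])O1.C[NH:4][CH3:7]`. The alcohol carries a five-membered ring with two oxygens. C8 stands next to the ring carbon between those oxygens; it bears H8 and O9, and O9 bears H9. N4 of the imine bears a methyl group and is double-bonded to C7. Two bonds form, H8-C7 and H9-N4, and two break, H8-C8 and O9-H9. C8-O9 gains double-bond character and C7-N4 drops to a single bond.

The step drawn here, read from left to right, is an uncatalysed transfer of two hydrogens from an alcohol to an imine.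

From the structures one would expect both hydrogens to move in a single event through a cyclic transition state. The forecaster reasoned that this transition state would stretch the carbon-hydrogen and oxygen-hydrogen bonds with the new bonds only partly made. It thought the ring on C8 would make H8 a poorer hydride donor. It thought the methyl group on N4 would make N4 a better proton acceptor. The forecaster argued that making the aldehyde would cost energy and that saturating the imine would release more. It expected the ring on C8 to trim that gain a little. The forecaster concluded that the step would run downhill.

Before any energy we fix the terms: the level is ωB97M-V/def2-TZVP//B3LYP-D3(BJ)/def2-SVP in the gas phase, the energies are given in electronic energy and a barrier is counted from the separated molecules, unless something else is named. Counted so, the calculation gives a 29.3 kcal/mol barrier above the separated molecules, in electronic energy at ωB97M-V/def2-TZVP//B3LYP-D3(BJ)/def2-SVP in the gas phase. The blind forecast of 32.0 kcal/mol for the barrier in electronic energy above the separated molecules at ωB97M-V/def2-TZVP//B3LYP-D3(BJ)/def2-SVP in the gas phase lies 2.7 kcal/mol over the calculated value.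

Now keep that saddle point and change the kind of energy. Zero-point energy comes in with a 27.7 kcal/mol barrier above the separated molecules, in electronic energy with zero-point energy at ωB97M-V/def2-TZVP//B3LYP-D3(BJ)/def2-SVP in the gas phase. Next stands a 26.9 kcal/mol barrier above the separated molecules, in enthalpy at ωB97M-V/def2-TZVP//B3LYP-D3(BJ)/def2-SVP in the gas phase. Free energy then enters as a 39.8 kcal/mol barrier above the separated molecules, in free energy (harmonic, 1 atm) at ωB97M-V/def2-TZVP//B3LYP-D3(BJ)/def2-SVP in the gas phase. Treating the low modes differently gives a 40.2 kcal/mol barrier above the separated molecules, in free energy (low modes after Grimme, 1 atm) at ωB97M-V/def2-TZVP//B3LYP-D3(BJ)/def2-SVP in the gas phase.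

The standard state of a free energy for dissolved molecules is the reference concentration at which each species is counted, a fixed molarity in place of a fixed gas pressure. Moved to that standard state, the harmonic route gives a 37.9 kcal/mol barrier above the separated molecules, in free energy (harmonic, 1 M) at ωB97M-V/def2-TZVP//B3LYP-D3(BJ)/def2-SVP in the gas phase. The low-mode route arrives at a 38.3 kcal/mol barrier above the separated molecules, in free energy (low modes after Grimme, 1 M) at ωB97M-V/def2-TZVP//B3LYP-D3(BJ)/def2-SVP in the gas phase.

Now hold the geometries and vary the method: with the saddle point and the minima on both sides kept as optimised at B3LYP-D3(BJ)/def2-SVP, the barrier in electronic energy above the separated molecules in the gas phase comes to 17.8 kcal/mol at B3LYP-D3(BJ)/def2-SVP, 16.5 kcal/mol at PBE0-D3(BJ)/def2-SVP, 21.6 kcal/mol at PBE0-D3(BJ)/def2-TZVP and 29.3 kcal/mol at ωB97M-V/def2-TZVP. Taken one at a time, in electronic energy in the gas phase, the change from B3LYP-D3(BJ)/def2-SVP to PBE0-D3(BJ)/def2-SVP//B3LYP-D3(BJ)/def2-SVP lowers the barrier, counted from the separated molecules, by 1.3 kcal/mol. Likewise, in electronic energy in the gas phase, the change from B3LYP-D3(BJ)/def2-SVP to PBE0-D3(BJ)/def2-TZVP//B3LYP-D3(BJ)/def2-SVP raises the barrier, counted from the separated molecules, by 3.8 kcal/mol.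

Last comes the medium. For acetonitrile, going from the gas phase to a conductor-like polarizable continuum model of acetonitrile at B3LYP-D3(BJ)/def2-SVP, in electronic energy, moves the barrier, counted from the separated molecules, by 0.0 kcal/mol: the two values count as about the same. With the other treatment of acetonitrile, going from the gas phase to the SMD (solvation model based on density) continuum model of acetonitrile at B3LYP-D3(BJ)/def2-SVP, in electronic energy, moves the barrier, counted from the separated molecules, by 0.2 kcal/mol: the two values count as about the same. For toluene, going from the gas phase to a conductor-like polarizable continuum model of toluene at B3LYP-D3(BJ)/def2-SVP, in electronic energy, moves the barrier, counted from the separated molecules, by 0.2 kcal/mol: the two values count as about the same. With the other treatment of toluene, going from the gas phase to the SMD (solvation model based on density) continuum model of toluene at B3LYP-D3(BJ)/def2-SVP, in electronic energy, moves the barrier, counted from the separated molecules, by 0.0 kcal/mol: the two values count as about the same.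

So where does the step lead? The calculation arrives at a reaction energy of -0.7 kcal/mol between the separate, relaxed molecules of the two sides, in electronic energy at ωB97M-V/def2-TZVP//B3LYP-D3(BJ)/def2-SVP in the gas phase. The blind forecast of -6.0 kcal/mol for the reaction energy in electronic energy between the separate, relaxed molecules of the two sides at ωB97M-V/def2-TZVP//B3LYP-D3(BJ)/def2-SVP in the gas phase lies 5.3 kcal/mol under the calculated value. Next comes a reaction energy of 4.0 kcal/mol between the minima at the two ends of the path, in electronic energy at ωB97M-V/def2-TZVP//B3LYP-D3(BJ)/def2-SVP in the gas phase. The same path also carries a reaction energy of 3.6 kcal/mol between the minima at the two ends of the path, in electronic energy at B3LYP-D3(BJ)/def2-SVP in the gas phase.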